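Two bonds have to be made in `C=C/[CH:5]=[N+:6](/C)[O-:7].CC[C:1](C(F)(F)F)=[O:2]>>C=C[C@H:5]1[N:6](C)[O:7][C@@:1](CC)(C(F)(F)F)[O:2]1`: C5-O2 and O7-C1. As drawn, from left to right, this step is a 1,3-dipolar cycloaddition of a nitrone to a carbonyl group. The carbonyl oxygen O2 goes to C5, and the nitrone oxygen O7 goes to the carbonyl carbon C1. C5-N6 drops to a single bond, and O2-C1 drops to a single bond as well. Then C5, N6, O7, C1 and O2 make up a ring of five atoms in the product, with the vinyl group on C5, the methyl group on N6, and the ethyl and trifluoromethyl groups on C1.

How high is the climb to the saddle point between these two ends? And what does a quoted barrier rest on: which kind of energy, and which zero? Barriers are counted from the separated molecules; unless something else is named they are given in electronic energy, in the gas phase, at ωB97M-V/def2-TZVP//B3LYP-D3(BJ)/def2-SVP. On this convention the calculation arrives at a 5.7 kcal/mol barrier in electronic energy above the separated molecules at ωB97M-V/def2-TZVP//B3LYP-D3(BJ)/def2-SVP in the gas phase.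

The same saddle point can now be followed from one kind of energy to the next. Adding the vibrational ground state brings a 7.5 kcal/mol barrier in electronic energy with zero-point energy above the separated molecules at ωB97M-V/def2-TZVP//B3LYP-D3(BJ)/def2-SVP in the gas phase. The thermal correction then yields a 6.6 kcal/mol barrier in enthalpy above the separated molecules at ωB97M-V/def2-TZVP//B3LYP-D3(BJ)/def2-SVP in the gas phase.

The next quantity is the difference between the saddle point and the starting state that enters a rate constant. For this quantity the calculation has a 22.0 kcal/mol barrier in free energy (harmonic, 1 atm) above the separated molecules at ωB97M-V/def2-TZVP//B3LYP-D3(BJ)/def2-SVP in the gas phase. The low modes can be handled in another way, and the saddle point then carries a 22.2 kcal/mol barrier in free energy (low modes after Grimme, 1 atm) above the separated molecules at ωB97M-V/def2-TZVP//B3LYP-D3(BJ)/def2-SVP in the gas phase. With the other standard state, that same treatment brings a 20.3 kcal/mol barrier in free energy (low modes after Grimme, 1 M) above the separated molecules at ωB97M-V/def2-TZVP//B3LYP-D3(BJ)/def2-SVP in the gas phase. Its harmonic counterpart is a 20.1 kcal/mol barrier in free energy (harmonic, 1 M) above the separated molecules at ωB97M-V/def2-TZVP//B3LYP-D3(BJ)/def2-SVP in the gas phase.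

From where is the barrier counted? The two molecules can also meet in a complex, and that minimum serves as a second zero. Counted from there, the saddle point stands at a 14.4 kcal/mol barrier in electronic energy above the complex of the two partners at ωB97M-V/def2-TZVP//B3LYP-D3(BJ)/def2-SVP in the gas phase. From the same complex the calculation reaches a 17.0 kcal/mol barrier in free energy (low modes after Grimme, 1 atm) above the complex of the two partners at ωB97M-V/def2-TZVP//B3LYP-D3(BJ)/def2-SVP in the gas phase.

The distance between the two zeros can also be stated directly. Counted from the complex of the two partners the barrier in electronic energy at B3LYP-D3(BJ)/def2-SVP in the gas phase is 11.5 kcal/mol higher than counted from the separated molecules. One caution: in a basis of this size each partner borrows the other's basis functions once the two are close, which lowers the complex and the transition state by a few kcal/mol against the separated molecules (basis-set superposition).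

Where does the step lead? The path closes with a reaction energy in electronic energy between the minima at the two ends of the path at B3LYP-D3(BJ)/def2-SVP in the gas phase that comes to -0.5 kcal/mol. The calculation also has a reaction energy in electronic energy between the minima at the two ends of the path at ωB97M-V/def2-TZVP//B3LYP-D3(BJ)/def2-SVP in the gas phase that comes to -8.8 kcal/mol.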